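`C[O:3][C:4](=[O:7])[CH:1]=[O:8]`

Let us put the molecule on the board and start with what sits where. C1 carries H1 and a doubly bonded O8, so this end is an aldehyde group. Its neighbour C4 carries a doubly bonded O7 and a singly bonded O3, and O3 carries a methyl group, so that end is an ester group. The two carbonyl carbons, C1 and C4, are joined directly to each other. The step we want to think through is `C[O:3][C:4](=[O:7])[CH:1]=[O:8]>>[O+:7]#[C-:4].[O+:8]#[C-:1].C[OH:3]`.

Now we read the two sides against each other. One molecule goes in and three come out: two molecules of carbon monoxide and one of methanol. Three bonds break, namely C1-H1, O3-C4 and C4-C1, and one forms, namely O3-H1. The methyl group stays on O3, and none of its bonds stands among those that change. C1 keeps only O8 and C4 keeps only O7, and each pair ends as a carbon monoxide with a formal minus charge on carbon and a formal plus charge on oxygen. H1 starts on C1 and ends on O3, and the two atoms are linked through C4 in the reactant.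

What would one expect from these structures alone? The forecaster pictured H1 crossing an awkward four-membered arrangement of H1, C1, C4 and O3. It expected that awkward path and the need to break strong bonds at once to push the barrier above those of simpler ester eliminations. The forecaster reasoned that the light hydrogen would start the electron reorganisation, so C1-H1 should stretch first. It expected C4-C1 and O3-C4 to lengthen afterwards as the fragments drew apart. The transition state should then sit near the middle of the path. The forecaster concluded that the path would run in two stages: the hydrogen shift, then the release of both carbon monoxide molecules behind the saddle point.

With those thoughts on the board, we can turn to the calculation and walk along its path. We need two conventions for that walk. Energies are given in electronic energy at B3LYP-D3(BJ)/def2-SVP in the gas phase, unless something else is named, and a barrier is counted from the minimum at the reactant end of the path. Charges are IAO charges and bond orders are Wiberg bond orders in the IAO basis.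

Our opening stop asks how long the four bonds are, with H1 on its way from C1 to O3 and the two bonds at C4 in view. 27% into the stretch of the path in which the bonds change, the electronic energy at B3LYP-D3(BJ)/def2-SVP in the gas phase stands at 49.2 kcal/mol above the minimum at the reactant end of the path; O3-H1 is 1.79 Å long (bond order 0.04), C1-H1 is 1.10 Å long (0.85), O3-C4 is 1.51 Å long (0.90), C4-C1 is 1.95 Å long (0.64).

Where on the path do we meet the saddle point? The transition state comes at 45% of the stretch of the path in which the bonds change. The blind forecast that the transition state would be central holds: judged by how far the bond changes have come, the transition state is central.

How high is that saddle? The climb to it comes out as a barrier of 69.5 kcal/mol in electronic energy above the minimum at the reactant end of the path at B3LYP-D3(BJ)/def2-SVP in the gas phase. Right beside it we set a barrier of 69.4 kcal/mol in electronic energy above the minimum at the reactant end of the path at ωB97M-V/def2-TZVP//B3LYP-D3(BJ)/def2-SVP in the gas phase. On the height, the blind forecast of 73.0 kcal/mol for the barrier in electronic energy above the minimum at the reactant end of the path at B3LYP-D3(BJ)/def2-SVP in the gas phase came out 3.5 kcal/mol too high.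

Next we ask how the bonds move against one another. Do they go together, or one after the other? Along the path C1-H1 and O3-C4 change together. Let us write the halfway marks in a column on the board. C1-H1 reaches half of its change at 46% of the stretch of the path in which the bonds change, O3-C4 reaches half of its change at 48% of that stretch, and C4-C1 reaches half of its change at 45% of that stretch. Turning to the sequence of the hydrogen and the carbon-carbon bond: the blind forecast that C1-H1 would change before C4-C1 along the path misses at our opening stop, where C4-C1 has stretched first, but overall the numbers point both ways and allow no firm call: the halfway marks nearly coincide, and at our stop beyond the saddle C1-H1 has the lower bond order.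

And the overall form of the path? The forecast that the path would run in two stages does not hold: along the path the bonds change in one stage.

We now cross to the far side of the saddle and look at the same four bonds again, with H1 at O3 and the two carbon monoxide units at C1 and C4 in view. 75% into the stretch of the path in which the bonds change, the electronic energy at B3LYP-D3(BJ)/def2-SVP in the gas phase stands at 44.2 kcal/mol above the minimum at the reactant end of the path; O3-H1 is 0.97 Å long (bond order 0.77), C1-H1 is 1.87 Å long (0.10), O3-C4 is 1.97 Å long (0.27), C4-C1 is 2.31 Å long (0.19).

At 75% of that stretch the path is not yet at its end: the energy there lies 23.9 kcal/mol above the minimum at the product end of the path. The calculation gives a 20.3 kcal/mol reaction energy in electronic energy between the minima at the two ends of the path at B3LYP-D3(BJ)/def2-SVP in the gas phase. With the geometries unchanged, a better level, ωB97M-V/def2-TZVP, gives this step a reaction energy of +7.7 kcal/mol.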